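`C[CH:5]=[N+:9]=[N-:2].CS[C:6]1=[CH:3]C(=O)C=CC1=O`

Five reacting atoms, C5, N9, N2, C3 and C6, form the ring at the saddle point of `C[CH:5]=[N+:9]=[N-:2].CS[C:6]1=[CH:3]C(=O)C=CC1=O>>CS[C@@:6]12C(=O)C=CC(=O)[C@@H:3]1[N:2]=[N:9][C@@H:5]2C`. On the left stands the diazo compound: C5 carries a methyl group and one hydrogen, and N9 stands between C5 and N2. Beside it stands a ring of six atoms with two carbonyl groups, in which C6 carries a methylthio group, C3 carries a hydrogen, and a double bond joins the two. Two bonds form, C5-C6 and N2-C3. C6-C3 drops to a single bond, and so does C5-N9. As drawn, from left to right, this step is a 1,3-dipolar cycloaddition of a diazo compound to an alkene.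

What has to be known about any barrier for this step? To begin with, the level at which the geometry was found: the saddle point and the minima on both sides were optimised at B3LYP-D3(BJ)/def2-SVP, and every other level is a single point on those geometries. Then two questions stay open. How high is the saddle point, and how far does that number differ from level to level?

Every number needs its terms, and in this text they are the setting, unless another is named: electronic energy, B3LYP-D3(BJ)/def2-SVP, the gas phase, with a barrier measured from the separated molecules. The geometry's own level gives a 4.0 kcal/mol barrier in electronic energy above the separated molecules at B3LYP-D3(BJ)/def2-SVP in the gas phase. What comes of keeping the functional and changing the basis set? One single point yields a 2.6 kcal/mol barrier in electronic energy above the separated molecules at B3LYP-D3(BJ)/6-31G(d)//B3LYP-D3(BJ)/def2-SVP in the gas phase. A second one yields a 6.9 kcal/mol barrier in electronic energy above the separated molecules at B3LYP-D3(BJ)/def2-TZVP//B3LYP-D3(BJ)/def2-SVP in the gas phase. Two levels with a different density functional remain to be asked. One of them comes with a 6.2 kcal/mol barrier in electronic energy above the separated molecules at ωB97X-D/def2-SVP//B3LYP-D3(BJ)/def2-SVP in the gas phase. The other comes with a 9.6 kcal/mol barrier in electronic energy above the separated molecules at ωB97X-D/def2-TZVP//B3LYP-D3(BJ)/def2-SVP in the gas phase.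

And the energy of the whole step, product against reactants? The geometry's own level has a -24.1 kcal/mol reaction energy in electronic energy between the separate, relaxed molecules of the two sides at B3LYP-D3(BJ)/def2-SVP in the gas phase. The next single point has a -26.8 kcal/mol reaction energy in electronic energy between the separate, relaxed molecules of the two sides at B3LYP-D3(BJ)/6-31G(d)//B3LYP-D3(BJ)/def2-SVP in the gas phase. Then comes a -19.3 kcal/mol reaction energy in electronic energy between the separate, relaxed molecules of the two sides at B3LYP-D3(BJ)/def2-TZVP//B3LYP-D3(BJ)/def2-SVP in the gas phase. The calculation continues with a -31.9 kcal/mol reaction energy in electronic energy between the separate, relaxed molecules of the two sides at ωB97X-D/def2-SVP//B3LYP-D3(BJ)/def2-SVP in the gas phase. The set closes on a -27.1 kcal/mol reaction energy in electronic energy between the separate, relaxed molecules of the two sides at ωB97X-D/def2-TZVP//B3LYP-D3(BJ)/def2-SVP in the gas phase.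

A sceptic still wants each barrier held against the geometry's own level, one level at a time. Taking them in the same order, going from B3LYP-D3(BJ)/def2-SVP to B3LYP-D3(BJ)/6-31G(d)//B3LYP-D3(BJ)/def2-SVP, in electronic energy in the gas phase, lowers the barrier, counted from the separated molecules, by 1.4 kcal/mol. For the next level, going from B3LYP-D3(BJ)/def2-SVP to B3LYP-D3(BJ)/def2-TZVP//B3LYP-D3(BJ)/def2-SVP, in electronic energy in the gas phase, raises the barrier, counted from the separated molecules, by 2.9 kcal/mol. Turning to the other density functional, going from B3LYP-D3(BJ)/def2-SVP to ωB97X-D/def2-SVP//B3LYP-D3(BJ)/def2-SVP, in electronic energy in the gas phase, raises the barrier, counted from the separated molecules, by 2.2 kcal/mol. And for the last level, going from B3LYP-D3(BJ)/def2-SVP to ωB97X-D/def2-TZVP//B3LYP-D3(BJ)/def2-SVP, in electronic energy in the gas phase, raises the barrier, counted from the separated molecules, by 5.6 kcal/mol.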